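How far has the aryl carbon travelled from oxygen toward sulfur at the top of the path, and what does the crossing cost? Let us put the step on the board: `CS[C:4](=[S:5])[O:8][c:7]1cccc(C2CC2)c1>>CS[C:4]([S:5][c:7]1cccc(C2CC2)c1)=[O:8]`

As drawn, from left to right, this step is a 1,3 shift of an aryl group from oxygen to sulfur in O-aryl thiono compounds.

We read the drawing slowly. C7 is a carbon of the benzene ring, and on the left it is bonded to O8. C4 carries three groups on that side: a double bond to S5, a single bond to O8 and the methylthio group. On the right, C7-S5 forms and C7-O8 breaks. In the same step, O8-C4 rises to a double bond and C4-S5 drops to a single bond. The methylthio group stays on C4 as drawn. The cyclopropyl group stands meta to C7 on the ring, and none of its bonds changes in the drawing.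

That leaves us with some open questions. How long are the two bonds at C7 at the saddle point? How much of each change in bonding has taken place there? Where does charge go on the two heteroatoms? And how high is the climb?

We begin with the geometry. The optimised reactant has a C7-O8 distance of 1.40 Å at the reactant end of the path, and the optimised product has a C7-S5 distance of 1.79 Å at the product end of the path. Between these ends, the saddle point has lengths of 2.33 Å for C7-S5 and 1.88 Å for C7-O8 at the transition state.

Next we turn from distances to bonding. For these questions, the bond orders are of Wiberg's kind, in the IAO basis and the charges are IAO charges, at B3LYP-D3(BJ)/def2-SVP. The saddle point carries a bond order of 0.51 for C7-S5 at the transition state and a bond order of 0.41 for C7-O8. C7-S5 has covered 50% of the way to its product bond order, and C7-O8 has covered 56% of the way to its product bond order. On average the two forming and breaking bonds stand at 53% of their change in bond order. The saddle point is central.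

What is happening meanwhile around C4? Here the calculation has a bond order of 1.43 for O8-C4 at the transition state and a bond order of 1.33 for C4-S5.

Now we can ask about the charge on the heteroatoms. For sulfur, we set a charge of -0.15 e on S5 at the reactant end of the path beside a charge of -0.06 e on S5 at the transition state. For oxygen, we set a charge of -0.29 e on O8 at the reactant end of the path beside a charge of -0.37 e on O8 at the transition state.

What remains is the energy profile. The path runs in one stage. Unless something else is named, an energy here is an electronic energy at ωB97M-V/def2-TZVP on geometries from B3LYP-D3(BJ)/def2-SVP in the gas phase and a barrier is counted from the minimum at the reactant end of the path. Reaching the saddle point takes a 41.9 kcal/mol barrier in electronic energy above the minimum at the reactant end of the path at ωB97M-V/def2-TZVP//B3LYP-D3(BJ)/def2-SVP in the gas phase.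

And where does the step end? The computed profile closes with a reaction energy of -14.6 kcal/mol in electronic energy between the minima at the two ends of the path at ωB97M-V/def2-TZVP//B3LYP-D3(BJ)/def2-SVP in the gas phase.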